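`CC(=O)N(C)[C:2]1=[C:7](C(F)(F)F)[N:5](C)[C:4](=[O:3])[C:8]1=O`

Student: When the acetyl(methyl)amino group on C2 is swapped for an isopropoxy group, what happens to the loss of carbon monoxide from the ring?

Tutor: Start with what both reactions share. Each has a five-membered ring made of C2, C7, N5, C4 and C8, with a trifluoromethyl group on C7, a methyl group on N5, and carbonyl groups on C4 and C8. The acetyl(methyl)amino member runs as `CC(=O)N(C)[C:2]1=[C:7](C(F)(F)F)[N:5](C)[C:4](=[O:3])[C:8]1=O>>CC(=O)N(C)[C:2](/[C:7](C(F)(F)F)=[N:5]/C)=[C:8]=O.[C-:4]#[O+:3]`. The isopropoxy member starts from `CC(C)O[C:2]1=[C:7](C(F)(F)F)[N:5](C)[C:4](=[O:3])[C:8]1=O` and gives up the same ring atom with its oxygen. In both, two bonds break, N5-C4 and C4-C8, and C4 leaves with O3 as carbon monoxide. N5-C7 rises to a double bond, C8-C2 rises to a double bond, C4-O3 rises to a triple bond, and C2-C7 drops to a single bond.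

Only the group on C2 differs. C2 neither gains nor loses a bond, though both of its ring bonds change order, and it stands next to C8, one end of a breaking bond. Two questions are open now. How high is the barrier in each member? And what does each transition state look like?

Take the barrier. For the energies, energies are given in electronic energy at ωB97M-V/def2-TZVP//B3LYP-D3(BJ)/def2-SVP in the gas phase, unless something else is named, and a barrier is counted from the reactant at its lowest located minimum. From the acetyl(methyl)amino member to the isopropoxy member the barrier in electronic energy above the reactant at its lowest located minimum at ωB97M-V/def2-TZVP//B3LYP-D3(BJ)/def2-SVP in the gas phase goes up by 3.0 kcal/mol, from 47.1 kcal/mol to 50.1 kcal/mol.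

Now the transition states, one bond at a time. C8 is joined to C2, and the bond to ask about next is C4-C8. Bond orders are Wiberg bond orders in the IAO basis, at B3LYP-D3(BJ)/def2-SVP. How far has C4-C8 come in each member? In the calculation, the share of its change in bond order that C4-C8 has made at the transition state of the acetyl(methyl)amino member, 72%, is smaller than that at the transition state of the isopropoxy member, 78%.

What about N5-C4, the other breaking bond, and the evenness of the whole change? Here the two members are about the same in the mean share of their change in bond order that the two breaking bonds have made, the share of its change in bond order that N5-C4 has made and the synchronicity, all at the transition state. As for the place of the saddle point along the path, the transition state is late in both members.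

Where does each step end, once carbon monoxide has separated from the open chain? The computed energies give this comparison: the reaction energy in electronic energy between the separate, relaxed molecules of the two sides at ωB97M-V/def2-TZVP//B3LYP-D3(BJ)/def2-SVP in the gas phase for the isopropoxy member, 35.4 kcal/mol, is higher than that for the acetyl(methyl)amino member, 30.1 kcal/mol.

A second reading of the two barriers comes from the method behind the geometries: the barrier in electronic energy above the reactant at its lowest located minimum at B3LYP-D3(BJ)/def2-SVP in the gas phase for the isopropoxy member, 52.8 kcal/mol, is higher than that for the acetyl(methyl)amino member, 49.8 kcal/mol.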